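Let's begin with what the forecaster could see, and what it could not. It had the drawn structures, the two bonds that change and the question asked of them. It had no number from the calculation. So put yourself in its place and read the reaction as drawn: `C(N1CCCCC1)(NCC[N:7]([C@H]1[C@@H]2CC[C@H]1CN(C2)C(=O)OCC)CCC[CH2:9][Br:3])=O>>C1C[N+:7](CCNC(N2CCCCC2)=O)([C@H]2[C@H]3CN(C[C@@H]2CC3)C(=O)OCC)[CH2:9]C1.[Br-:3]`

What can you read off this? In the reactant, N7 carries three groups: the bicyclic ring system, a chain of four carbons ending in C9 with Br3 on it, and a two-carbon chain leading to a urea. N7-C9 forms and C9-Br3 breaks. The product has a new five-membered ring around a positively charged nitrogen, and bromide stands apart from it. In kind, the step is a displacement of bromide by an amine of the same chain, which closes a ring.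

How would you reason from there? The forecaster reasoned that a neutral molecule would separate into a cation and an anion in the gas phase. It expected that penalty to weigh on the barrier. It also thought the unsolvated charge separation would stretch C9-Br3 well beyond its normal length. The forecaster judged that a primary carbon, a good leaving group and a strong tertiary amine would lower the cost. The four-carbon tether should place the nitrogen well for ring closure. The bicyclic substituent on N7 should raise the barrier slightly. The forecaster argued that the nitrogen-hydrogen bond of the urea could reach the departing bromide and ease the charge-separation penalty. It expected the forming N7-C9 to be fairly advanced at the transition state, though longer than its final length.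

Now turn to the calculation. Behind the energies and geometries stands a neural network potential named OrbMol v2. Counting starts at the reactant-side minimum, in gas-phase free energy (low modes treated after Grimme, 1 atm and 298 K).

What is the barrier? For this ring closure the calculation puts a 25.1 kcal/mol barrier in front of you. The blind guess of 20.0 kcal/mol for the barrier lies 5.1 kcal/mol under the calculated value. And the balance of the whole step? You can note a reaction energy of -3.7 kcal/mol from start to end of the path, where the products lie together as an ion pair. The path was traced from one initial conformer.

Next, look at the bonds themselves. GFN2-xTB provided the bond orders, of Wiberg's kind. Take the bond that breaks, and set two pictures side by side: you have a C9-Br3 separation of 1.95 Å at the reactant end of the path, beside C9-Br3 of length 2.51 Å at the transition state. The guess of 2.55 Å for C9-Br3 is 0.04 Å longer than the calculated value. That same saddle point carries a C9-Br3 bond order of 0.55.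

What about the bond that forms? The product has an N7-C9 length of 1.54 Å at the path's product end. At the saddle point you read an N7-C9 bond order of 0.33 in the transition structure, with N7-C9 measuring 2.05 Å at the transition state. The forecast of 2.08 Å for N7-C9 is 0.03 Å longer than the calculated value. The potential was trained to match ωB97M-V with def2-TZVPD.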